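What could the forecaster see, and what not? It saw the drawn structures and the bonds that change, and it saw no number of the calculation. The step as drawn is `CS[c:4]1o[cH:8][cH:3][cH:6]1.Fc1cccc([CH:9]=[O:2])c1>>CS[C@@:4]12O[C@@H:8]([CH:3]=[CH:6]1)[C@@H:9](c1cccc(F)c1)[O:2]2`. The step drawn here, read from left to right, is a hetero-Diels-Alder reaction of a diene with a heterodienophile. Partner A is `CS[c:4]1[cH:6][cH:3][cH:8]o1`, which bears C3, C4, C6 and C8, and partner B is `[O:2]=[CH:9]c1cccc(F)c1`, which bears O2 and C9.

What can anyone read off these drawings? In partner A a five-membered ring holds one oxygen, flanked by C4 and C8, and the methylthio group stands on C4. C3 is joined to C8, C6 is joined to C4, and C3 and C6 are joined to each other. In partner B, C9 is the aldehyde carbon, carrying O2 and a fluorine-bearing benzene ring. Two bonds form, C8-C9 and C4-O2, so a new six-membered ring closes across the old one, and the ring oxygen remains as a bridge. C3-C6 rises to a double bond, and C9-O2 drops to a single bond.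

The drawings stop there. They give neither the height of the barrier, nor the lengths of the forming bonds at the transition state, nor the position of that state along the path. On each of these, only reasoning was available.

Take the cost. The forecaster reasoned that the ring would have to give up its own stabilisation. It thought an aldehyde with no Lewis acid at its oxygen would be a poor partner. Joining two molecules should cost entropy as well. The forecaster concluded that the step would be difficult.

Next, the lengths. The forecaster pictured the methylthio group pushing electron density toward C8. It reasoned that C8 would be the nucleophilic end of the ring and C9 the electrophilic carbon of the aldehyde. It expected C8-C9 to be the shorter of the forming bonds at the transition state, and it expected C4-O2 to stay considerably longer.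

Then the position. The forecaster reasoned that a difficult step to a bicyclic product should not have an early transition state. It concluded that the transition state would be central.

Now each question in turn. Is there one saddle point between the two sides at all? The calculation locates a transition state with a single imaginary frequency of 378i cm-1, and the path has a single stage.

How long is the carbon-carbon contact at that point? The optimised structure has a C8-C9 distance of 1.78 Å at the transition state. The forecast of 2.05 Å for C8-C9 proved 0.27 Å too long.

And the carbon-oxygen contact? The same structure has a C4-O2 distance of 2.05 Å. The forecast of 2.45 Å for C4-O2 proved 0.40 Å too long.

A distance means little without its end point, so what are these two measured against? The path ends with a C8-C9 distance of 1.58 Å at the product end of the path and a C4-O2 distance of 1.47 Å.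

How far has each bond come? By bond order is meant the Wiberg bond order in the IAO basis, by charge the IAO charge, at B3LYP-D3(BJ)/def2-SVP. C8-C9 is further along than C4-O2 at the transition state, because the bond order of C8-C9 at the transition state, 0.67, is larger than that of C4-O2, 0.34. In terms of progress, C8-C9 has made 73% of its change in bond order at the transition state, and C4-O2 has made 39% of its change in bond order. The two forming bonds have made 56% of their change in bond order on average, and the structure has a synchronicity of 0.70 at the transition state.

What moves in the imaginary mode? C8-C9 makes up 50% of the stretching of the two forming bonds in the imaginary mode, and C4-O2 makes up 50% of the stretching of the two forming bonds in the imaginary mode.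

What of the bonds that were there from the start? Inside partner A the saddle point has a bond order of 1.67 for C3-C6 at the transition state, a bond order of 1.14 for C8-C3 and a bond order of 1.18 for C6-C4. Partner B has a bond order of 1.27 for C9-O2. As to the look of the saddle point, the blind forecast that the transition state would be central holds: this is a central transition state.

Which way has charge moved by then? Partner A has given up 0.37 e of charge at the transition state, and partner B has taken up 0.37 e of charge at the transition state. Where on partner B can that be seen? The carbonyl carbon starts as C9 with a charge of 0.26 e at the reactant end of the path and appears as C9 with a charge of 0.12 e at the transition state. The carbonyl oxygen starts as O2 with a charge of -0.39 e at the reactant end of the path and appears as O2 with a charge of -0.53 e at the transition state.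

Which pair of frontier orbitals lies closer? The gap from the HOMO of partner B to the LUMO of partner A at B3LYP-D3(BJ)/def2-SVP, 7.0 eV, is larger than the gap from the HOMO of partner A to the LUMO of partner B at B3LYP-D3(BJ)/def2-SVP, 3.8 eV.

That leaves the energies, and the convention has to be fixed before any of them means anything: unless something else is named, an energy here is a free energy (low modes after Grimme, 1 atm) at B3LYP-D3(BJ)/def2-TZVP on geometries from B3LYP-D3(BJ)/def2-SVP in the gas phase and a barrier is counted from the separated molecules. What is spent on bending the two molecules? The electronic distortion energy of partner A at B3LYP-D3(BJ)/def2-SVP in the gas phase, 32.6 kcal/mol, is larger than that of partner B, 23.5 kcal/mol. What comes back from their contact? The calculation has an electronic interaction energy of -36.8 kcal/mol between the two distorted partners at the transition state at B3LYP-D3(BJ)/def2-SVP in the gas phase.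

How do the two ends of the step compare? They are separated by a 30.6 kcal/mol reaction energy at B3LYP-D3(BJ)/def2-TZVP//B3LYP-D3(BJ)/def2-SVP in the gas phase, in free energy (low modes after Grimme, 1 atm), between the separate, relaxed molecules of the two sides.

How high is the pass itself? Counting electronic energy, the first figure is a barrier of 19.4 kcal/mol at B3LYP-D3(BJ)/def2-SVP in the gas phase, in electronic energy, above the separated molecules.

The calculation then arrives at a barrier of 39.7 kcal/mol at B3LYP-D3(BJ)/def2-TZVP//B3LYP-D3(BJ)/def2-SVP in the gas phase, in free energy (low modes after Grimme, 1 atm), above the separated molecules. The blind forecast of 33.0 kcal/mol for the barrier in free energy (low modes after Grimme, 1 atm) above the separated molecules at B3LYP-D3(BJ)/def2-TZVP//B3LYP-D3(BJ)/def2-SVP in the gas phase proved 6.7 kcal/mol too low. For steps of this kind the more reliable ωB97M-V/def2-TZVP puts the reaction energy about 8 kcal/mol lower than B3LYP-D3(BJ)/def2-TZVP does, which would make it about +23 kcal/mol in free energy for this step.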